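`Br[C:9]([CH:7]=[CH2:6])=[CH2:1].CC(=O)OC[CH:5]=[O:8]>>CC(=O)OC[C@@H:5]1[CH2:1][C:9](Br)=[CH:7][CH2:6][O:8]1`

`CO[C:9]([CH:7]=[CH2:6])=[CH2:1].CC(=O)OC[CH:5]=[O:8]>>CO[C:9]1=[CH:7][CH2:6][O:8][C@@H:5](COC(C)=O)[CH2:1]1`

Taken from left to right as drawn, each of the two reactions is a hetero-Diels-Alder reaction of a diene with a heterodienophile.

Both reactions start from the same aldehyde, `CC(=O)OC[CH:5]=[O:8]`, with its C5-O8 double bond. On the left-hand side of the bromo member it stands beside the diene `[CH2:6]=[CH:7][C:9](=[CH2:1])Br`, and on the left-hand side of the methoxy member beside the diene `[CH2:6]=[CH:7][C:9](=[CH2:1])OC`. Each diene has the four-carbon chain C1, C9, C7, C6, with double bonds at C1-C9 and C7-C6. On the right-hand side each member has a single molecule, built on a six-membered ring of C1, C9, C7, C6, O8 and C5: `CC(=O)OC[C@@H:5]1[CH2:1][C:9](Br)=[CH:7][CH2:6][O:8]1` for the bromo member and `CO[C:9]1=[CH:7][CH2:6][O:8][C@@H:5](COC(C)=O)[CH2:1]1` for the methoxy member. That side has two new bonds, C1-C5 and C6-O8. C1-C9, C7-C6 and C5-O8 each drop to a single bond, and C9-C7 rises to a double bond. The one group that is changed is the substituent on C9: a bromine atom in the bromo member, and a methoxy group, joined through its oxygen, in the methoxy member. It stands directly on C9 on both sides, and C9 is an atom whose bonds change. C1, the neighbour of C9, carries the new bond C1-C5.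

The same structures, those optimised at B3LYP-D3(BJ)/def2-SVP, are used at both levels; only the level changes; the reaction energies stay electronic and in the gas phase; lower means further towards the negative; at 1.0 kcal/mol or less apart, two reaction energies are too close to call; one definition serves both members: right-hand side less left-hand side, taken between the separate, relaxed molecules of the two sides.

The bromo member has a reaction energy of -30.9 kcal/mol at B3LYP-D3(BJ)/def2-SVP, the methoxy member one of -29.5 kcal/mol; the bromo member's reaction energy is the lower of the two, by 1.4 kcal/mol.

At ωB97M-V/def2-TZVP the reaction energy of the bromo member is -29.3 kcal/mol and that of the methoxy member -28.3 kcal/mol, 1.0 kcal/mol from each other: no lower member is named.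

On paper, the methoxy member's reaction forwards and the bromo member's backwards add up to an exchange, whose energy is the methoxy member's reaction energy less the bromo member's.

The step from B3LYP-D3(BJ)/def2-SVP to ωB97M-V/def2-TZVP changes the reaction energy of the bromo member by +1.6 kcal/mol and that of the methoxy member by +1.2 kcal/mol; the difference was +1.4 kcal/mol and becomes +1.0 kcal/mol: a change of 0.4 kcal/mol.

For this class the count runs over 1,499 pairs, which draw on 1,358 reactions: the median sizes are 1.3 kcal/mol for the shift of a reaction energy and 0.5 kcal/mol for the change of a difference; in eight pairs out of ten the change stays at 1.3 kcal/mol or less; for the 1,075 pairs that can be ranked at B3LYP-D3(BJ)/def2-SVP, the ranking at ωB97M-V/def2-TZVP is the same in 960, reversed in 2 and too close to call in 113; this pair is one of the pairs counted for the class.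

Given a further pair from this class, the difference at B3LYP-D3(BJ)/def2-SVP is kept as the estimate at ωB97M-V/def2-TZVP, with 1.3 kcal/mol either way covering eight cases out of ten; of the 1,075 ranked pairs the ranking survives in 960; for a single reaction energy the median shift is 1.3 kcal/mol: at least twice a difference's 0.5 kcal/mol; the counts compare one setting with the other and give no verdict on either level.

Held against that rule, this pair's difference changes by 0.4 kcal/mol, within the rule's 1.3 kcal/mol; at B3LYP-D3(BJ)/def2-SVP the lower reaction energy belongs to the bromo member; at ωB97M-V/def2-TZVP the call is too close.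

How often such an estimate holds was counted on some computed cases of the class; for further cases it may hold less often.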